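I start with the bonds in `Cl[C:7]1=[CH:2][CH2:11][CH2:6][CH:9]=[CH:3]1.N#C/[CH:12]=[CH:10]/C#N>>Cl[c:7]1[cH:2][cH:11][cH:6][cH:9][cH:3]1.N#C[CH2:12][CH2:10]C#N`: H11-C12 and H6-C10 have to form, and H11-C11 and C6-H6 have to break.

That is two bonds made and two broken. I read the ring next. It has six atoms, and C11 and C6 are neighbours in it, the two saturated ring carbons. Each one carries a hydrogen I need. C12 and C10 are the alkene carbons of the partner, and each bears a cyano group. So H11 passes from C11 to C12, and H6 passes from C6 to C10. C12-C10 drops to a single bond. C11-C6 gains double-bond character. The chlorine stays on C7, and the ring ends up as a benzene ring.

The step drawn here, read from left to right, is a transfer of two hydrogens from a dihydroarene to an alkene, drawn as one step.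

Now I want an energy. The saddle point and the minima on both sides were optimised at B3LYP-D3(BJ)/def2-SVP, and every other level here is a single point on those geometries. Unless something else is named, an energy here is an electronic energy at B3LYP-D3(BJ)/def2-SVP in the gas phase, and a barrier is counted from the separated molecules. Two questions stand open. What does a change of level do to the barrier? How high is the barrier at each level?

I take the shifts in turn, beginning with the dispersion term. At B3LYP-D3(BJ)/def2-SVP, in electronic energy, the D3(BJ) dispersion term lowers the barrier, counted from the separated molecules, by 7.6 kcal/mol. Next comes the level with the other basis set. In electronic energy in the gas phase, the change from B3LYP-D3(BJ)/def2-SVP to B3LYP/6-31G(d)//B3LYP-D3(BJ)/def2-SVP raises the barrier, counted from the separated molecules, by 10.2 kcal/mol (this shift includes the effect of dropping the dispersion correction).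

Now the barriers, in the same order. The geometry's own level comes at the head of the list, and the calculation gives a barrier in electronic energy above the separated molecules at B3LYP-D3(BJ)/def2-SVP in the gas phase that comes to 19.6 kcal/mol. The first single point yields a barrier in electronic energy above the separated molecules at B3LYP/def2-SVP//B3LYP-D3(BJ)/def2-SVP in the gas phase that comes to 27.2 kcal/mol. The second single point yields a barrier in electronic energy above the separated molecules at B3LYP/6-31G(d)//B3LYP-D3(BJ)/def2-SVP in the gas phase that comes to 29.8 kcal/mol.

One question is left: what separates the two sides of the step at each level? The computed answer begins with a -38.0 kcal/mol reaction energy in electronic energy between the separate, relaxed molecules of the two sides at B3LYP-D3(BJ)/def2-SVP in the gas phase. Next stands a -38.1 kcal/mol reaction energy in electronic energy between the separate, relaxed molecules of the two sides at B3LYP/def2-SVP//B3LYP-D3(BJ)/def2-SVP in the gas phase. The list closes with a -37.6 kcal/mol reaction energy in electronic energy between the separate, relaxed molecules of the two sides at B3LYP/6-31G(d)//B3LYP-D3(BJ)/def2-SVP in the gas phase. Outside that comparison, ωB97M-V/def2-TZVP, which benchmarks usually find more accurate, gives this step a barrier of 30.5 kcal/mol on the same geometries.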